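Consider the groups around the reacting atoms in `C=C/C=C/[c:4]1o[cH:2][cH:6][cH:1]1.C=CC(=O)[CH:9]=[CH2:7]>>C=C/C=C/[C@:4]12O[C@H:2]([CH:6]=[CH:1]1)[C@H:9](C(=O)C=C)[CH2:7]2`. In the five-membered ring, C4 carries the dienyl chain and is bonded to the ring oxygen. C2, on the other side of that oxygen, carries hydrogen and no other group. In `C=CC(=O)[CH:9]=[CH2:7]`, C9 carries the carbonyl group, whose other side bears a second vinyl group, and C7 is the methylene end. The drawing fixes which bonds change. C4-C7 forms and C2-C9 forms. C7-C9 drops to a single bond, C4-C1 drops to a single bond, C6-C2 drops to a single bond, and C1-C6 rises to a double bond. The ring oxygen stays bonded to C4 and C2 in the product `C=C/C=C/[C@@]12C=C[C@@H](O1)[C@H](C(=O)C=C)C2`.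

As drawn, from left to right, this step is a Diels-Alder reaction.

The forecaster reasoned that the ketone would activate the vinyl group bearing C7 and C9 by lowering its empty orbital. The dienyl chain should also raise the filled orbital of the ring. Against this, the ring should give up its aromatic stabilization. The dienyl chain should also lose its conjugation with the ring because C4 would become saturated. The forecaster judged that the barrier would come from balancing the activation against these two costs. It concluded that the step would be exothermic and would release less energy than a non-aromatic diene would.

In the calculation the transition state is endo, with the carbonyl group s-cis to the reacting C7-C9 double bond, and the reacting atoms form a ring of six atoms. For the energies that come next, unless the sentence names something else, read every energy as electronic energy at ωB97M-V/def2-TZVP on geometries from B3LYP-D3(BJ)/def2-SVP in the gas phase and every barrier as measured from the separated molecules. The calculation finds a barrier of 18.2 kcal/mol at ωB97M-V/def2-TZVP//B3LYP-D3(BJ)/def2-SVP in the gas phase, in electronic energy, above the separated molecules. The blind forecast of 19.0 kcal/mol for the barrier in electronic energy above the separated molecules at ωB97M-V/def2-TZVP//B3LYP-D3(BJ)/def2-SVP in the gas phase came out 0.8 kcal/mol too high, which counts as a hit.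

A second starting point is the complex of the two partners at the reactant end of the path. From that minimum the path carries a barrier of 22.2 kcal/mol at ωB97M-V/def2-TZVP//B3LYP-D3(BJ)/def2-SVP in the gas phase, in electronic energy, above the complex of the two partners. How far apart do the two starting points lie? Counted from the complex of the two partners the barrier in electronic energy at B3LYP-D3(BJ)/def2-SVP in the gas phase is 5.5 kcal/mol higher than counted from the separated molecules. One caution: in a basis of this size each partner borrows the other's basis functions once the two are close, which lowers the complex and the transition state by a few kcal/mol against the separated molecules (basis-set superposition).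

The same geometries can be taken to other levels. One set of structures, the saddle point and the minima on both sides as optimised at B3LYP-D3(BJ)/def2-SVP, gives a barrier in electronic energy above the separated molecules in the gas phase of 17.1 kcal/mol at B3LYP-D3(BJ)/def2-SVP, 26.1 kcal/mol at B3LYP/6-31G(d), 14.9 kcal/mol at PBE0-D3(BJ)/def2-TZVP, 17.8 kcal/mol at ωB97X-D/def2-SVP and 18.2 kcal/mol at ωB97M-V/def2-TZVP. Taken singly, in electronic energy in the gas phase, the change from B3LYP-D3(BJ)/def2-SVP to B3LYP/6-31G(d)//B3LYP-D3(BJ)/def2-SVP raises the barrier, counted from the separated molecules, by 9.0 kcal/mol. In the second comparison, in electronic energy in the gas phase, the change from B3LYP-D3(BJ)/def2-SVP to PBE0-D3(BJ)/def2-TZVP//B3LYP-D3(BJ)/def2-SVP lowers the barrier, counted from the separated molecules, by 2.2 kcal/mol. A third comparison closes the set: in electronic energy in the gas phase, the change from B3LYP-D3(BJ)/def2-SVP to ωB97X-D/def2-SVP//B3LYP-D3(BJ)/def2-SVP moves the barrier, counted from the separated molecules, by 0.7 kcal/mol: the two values count as about the same.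

Continuum models of a solvent come last. Going from the gas phase to a conductor-like polarizable continuum model of acetonitrile at B3LYP-D3(BJ)/def2-SVP, in electronic energy, moves the barrier, counted from the separated molecules, by 0.1 kcal/mol: the two values count as about the same, and going from the gas phase to the SMD (solvation model based on density) continuum model of acetonitrile at B3LYP-D3(BJ)/def2-SVP, in electronic energy, moves the barrier, counted from the separated molecules, by 0.2 kcal/mol: the two values count as about the same. Going from the gas phase to a conductor-like polarizable continuum model of toluene at B3LYP-D3(BJ)/def2-SVP, in electronic energy, moves the barrier, counted from the separated molecules, by 0.1 kcal/mol: the two values count as about the same, and going from the gas phase to the SMD (solvation model based on density) continuum model of toluene at B3LYP-D3(BJ)/def2-SVP, in electronic energy, moves the barrier, counted from the separated molecules, by 0.3 kcal/mol: the two values count as about the same.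

The path ends at the product. The step has a reaction energy of -5.5 kcal/mol at ωB97M-V/def2-TZVP//B3LYP-D3(BJ)/def2-SVP in the gas phase, in electronic energy, between the minima at the two ends of the path. It also has a reaction energy of 3.8 kcal/mol at B3LYP-D3(BJ)/def2-SVP in the gas phase, in electronic energy, between the minima at the two ends of the path. The reaction shows a reaction energy of -10.3 kcal/mol at ωB97M-V/def2-TZVP//B3LYP-D3(BJ)/def2-SVP in the gas phase, in electronic energy, between the separate, relaxed molecules of the two sides. The blind forecast of -14.0 kcal/mol for the reaction energy in electronic energy between the separate, relaxed molecules of the two sides at ωB97M-V/def2-TZVP//B3LYP-D3(BJ)/def2-SVP in the gas phase came out 3.7 kcal/mol too low.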